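Student: Looking at `COC(=O)[N-:5]/[N+:9](C)=[N:4]/C.FC[C:8]#[CH:2]>>COC(=O)[N:5]1[N:9](C)[N:4](C)[CH:2]=[C:8]1CF`, which bonds are made and broken, and what sits at each reacting atom?

Tutor: Two bonds have to be made, N4-C2 and N5-C8. As drawn, from left to right, this step is a 1,3-dipolar cycloaddition of an azimine to an alkyne. In the azimine `C/[N:4]=[N+:9](\C)[N-:5]C(=O)OC` three nitrogens stand in a chain: N4 carries a methyl group and is double-bonded to N9; N9 carries a methyl group and a formal positive charge; N5 carries a methoxycarbonyl group and a formal negative charge. In the alkyne `[CH:2]#[C:8]CF`, C2 is the terminal carbon and bears a hydrogen, while C8 bears the fluoromethyl group. The new bonds place the methoxycarbonyl-bearing N5 next to the fluoromethyl-bearing C8 in the product `COC(=O)[N:5]1[C:8](CF)=[CH:2][N:4](C)[N:9]1C`, a five-membered ring of N4, N9, N5, C8 and C2. No bond is drawn as broken: N4-N9 drops to a single bond, and C2-C8, a triple bond in the alkyne, is a double bond in the product. Every nitrogen of the product is drawn neutral. The geometries are those optimised in the gas phase, and a solvent model enters by single-point energies on them; every barrier here is an electronic energy at B3LYP-D3(BJ)/def2-SVP; every barrier is taken from the separated molecules. This step's barrier is 4.1 kcal/mol in the gas phase and 9.2 kcal/mol in a conductor-like polarizable continuum model of acetonitrile, and the shift is +5.1 kcal/mol. Across the 406 steps counted in this class, the median of the shifts is +3.6 kcal/mol, and +1.4 kcal/mol to +5.9 kcal/mol is the span of eight in ten; this step is one of the counted; it lies within that span. If a further step of this class is in question, the estimate of the barrier in the conductor-like model of acetonitrile is the value in the gas phase plus 3.6 kcal/mol, the margin being 2.3 kcal/mol, the span's greatest distance from the median; that margin is on the change of medium alone; with 2.3 kcal/mol of margin on 3.6 kcal/mol, eight cases of ten share the sign of the shift, while its size runs from +1.4 kcal/mol to +5.9 kcal/mol. With this step's own numbers the rule reads 4.1 kcal/mol plus 3.6 kcal/mol, or 7.7 kcal/mol, beside 9.2 kcal/mol computed in the conductor-like model of acetonitrile; the gap, 1.5 kcal/mol, lies inside the margin; with nothing added the gap would be 5.1 kcal/mol. This step's gas-phase barrier is better taken from ωB97M-V/def2-TZVP, which on the same geometries gives 11.1 kcal/mol.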